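Take `O=[C:8]=[CH:9]F` and read off what sits on the reacting atoms. C8 has a double bond to its oxygen and a double bond to C9, and it carries nothing else. C9 carries a fluorine and a hydrogen. Now take `CC(C)(C)[CH:5]=[O:6]`. C5 carries a hydrogen and a tert-butyl group, and it has a double bond to O6. What do these two partners make? The product, `CC(C)(C)[C@H]1OC(=O)[C@H]1F`, has a four-membered ring.

Walk round that ring and you meet C5, C9, C8 and O6. The tert-butyl group stays on C5, the fluorine stays on C9, and C8 keeps its oxygen as a carbonyl group. So which bonds have to change? Two bonds form: C9-C5 and C8-O6. C9-C8 drops to a single bond, and C5-O6 drops to a single bond. Notice how the atoms are linked: C9 and C8 are neighbours in one partner, C5 and O6 are neighbours in the other, so the two new bonds close the ring across both double bonds. That makes four bonds to follow.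

Here is what stays open. How many stages does the path have? Where on it does the transition state lie, and how high is it? Do C9-C5 and C8-O6 change together, or one after the other?

You need two conventions for what comes. Throughout, energies are given in electronic energy at B3LYP-D3(BJ)/def2-SVP in the gas phase, unless something else is named, and a barrier is counted from the complex of the two partners. Also, bond orders are Wiberg bond orders in the IAO basis and charges are IAO charges.

Now walk along the path from the reactant end. How many stages do you meet? The path has a single stage. Stand near the start of the stretch and look at the two gaps between the partners, C9-C5 and C8-O6. In the calculation, at 2% of the stretch of the path in which the bonds change the electronic energy at B3LYP-D3(BJ)/def2-SVP in the gas phase is 11.1 kcal/mol above the complex of the two partners, with C9-C5 at 2.61 Å (bond order 0.05), C8-O6 at 2.27 Å (0.08).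

Keep walking. Where is the top of the climb? The transition state comes at 27% of the stretch of the path in which the bonds change, and judged by how far the bond changes have come, the transition state is early. How high is that top? The climb comes out as a 17.0 kcal/mol barrier in electronic energy above the complex of the two partners at B3LYP-D3(BJ)/def2-SVP in the gas phase. Beside it stands an 18.3 kcal/mol barrier in electronic energy above the complex of the two partners at ωB97M-V/def2-TZVP//B3LYP-D3(BJ)/def2-SVP in the gas phase.

Now take each new bond on its own. At what point of the stretch does each reach the middle of its change? The computed path answers for both: C9-C5 is half changed at 41% of the stretch of the path in which the bonds change, and C8-O6 is half changed at 36% of that stretch.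

Next, look once more at the same two distances, C9-C5 and C8-O6, in the stretch beyond the transition state. There the calculation finds that at 49% of the stretch of the path in which the bonds change the electronic energy at B3LYP-D3(BJ)/def2-SVP in the gas phase is 6.5 kcal/mol above the complex of the two partners, with C9-C5 at 2.10 Å (bond order 0.62), C8-O6 at 1.51 Å (0.79).

And at the product end, where do the energy and the ring bonds stand? At 100% of that stretch the energy is -24.8 kcal/mol, with C9-C5 at 1.62 Å (bond order 0.92), C8-O6 at 1.38 Å (0.99).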